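Start at the reactant end of the path, with both partners exactly as drawn: `CC(=O)/[CH:1]=[N+:7](/C)[O-:2].COCC[C:6]#[CH:9]>>COCC[C:6]1=[CH:9][O:2][N:7](C)[C@@H:1]1C(C)=O`. As drawn, from left to right, this step is a 1,3-dipolar cycloaddition of a nitrone to an alkyne.

Take the left-hand partner, `CC(=O)/[CH:1]=[N+:7](/C)[O-:2]`. What is attached to what? C1 carries a hydrogen and an acetyl group, and it is double-bonded to N7. N7 carries a methyl group and O2, and the drawing puts a formal positive charge on N7 and a formal negative charge on O2. That gives you a chain of three atoms: C1, N7 and O2.

Now the right-hand partner, `COCC[C:6]#[CH:9]`. C6 and C9 share a triple bond. C9 is the end of the chain and carries a hydrogen, while C6 carries the methoxyethyl chain.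

What must change? Compare the two sides of the drawing and you can read it off. Two bonds form: C1-C6 and O2-C9. These join the ends of the three-atom chain to the two carbons of the triple bond, so the product has a ring of five atoms: C1, C6, C9, O2 and N7. C1-N7 drops to a single bond. C6-C9, triple on the left of the drawing, is double on the right.

That leaves two things open, and you will meet both on the way: where the saddle point lies, and how the two new bonds share the work. You need the ground rules for the numbers. Unless something else is named, barriers are counted from the complex of the two partners and given in electronic energy, in the gas phase, at B3LYP-D3(BJ)/def2-SVP. By bond order is meant the Wiberg bond order in the IAO basis, by charge the IAO charge.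

Keep your eye on two pairs of atoms, C1 with C6 and O2 with C9. 2% into the stretch of the path in which the bonds change, the electronic energy at B3LYP-D3(BJ)/def2-SVP in the gas phase stands at 8.6 kcal/mol above the complex of the two partners; C1-C6 is 2.68 Å long (bond order 0.05), O2-C9 is 2.46 Å long (0.07).

Where does the transition state lie? The transition state comes at 43% of the stretch of the path in which the bonds change. How high is it? The calculation finds a barrier that comes to 17.5 kcal/mol above the complex of the two partners, in electronic energy at B3LYP-D3(BJ)/def2-SVP in the gas phase. For the same saddle point there is also a barrier that comes to 19.8 kcal/mol above the complex of the two partners, in electronic energy at ωB97M-V/def2-TZVP//B3LYP-D3(BJ)/def2-SVP in the gas phase.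

How far have the forming bonds come there? The two forming bonds have made 33% of their change in bond order at the transition state, on average: by that measure (under 40% early, over 60% late) it is early; where it lies on the way, in per cent of the stretch, is another measure. Which of the two has come further? At the transition state, O2-C9 and C1-C6 are about equally far along. And over the whole stretch, do they change together or one after the other? Along the path O2-C9 and C1-C6 change together. Where does each reach the midpoint of its change? O2-C9 has made half of its change by 55% of the stretch of the path in which the bonds change, and C1-C6 has made half of its change by 56% of that stretch. The path runs in one stage.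

Now go past the saddle point and look again at C1-C6 and O2-C9. 75% into the stretch of the path in which the bonds change, the electronic energy at B3LYP-D3(BJ)/def2-SVP in the gas phase stands at 0.6 kcal/mol below the complex of the two partners; C1-C6 is 1.85 Å long (bond order 0.73), O2-C9 is 1.68 Å long (0.79). At 75% of that stretch the path is not yet at its end: the energy there lies 36.1 kcal/mol above the minimum at the product end of the path. The whole step comes out at a reaction energy of -36.7 kcal/mol between the minima at the two ends of the path, in electronic energy at B3LYP-D3(BJ)/def2-SVP in the gas phase.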